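Start with what sits around the two reacting atoms in `[H]/[N:1]=[CH:5]/OCC(N)=O`. C5 is the imine carbon. It carries the hydrogen H5, it is double-bonded to N1, and its third neighbour is an oxygen that leads on through a methylene group to a primary amide. N1 carries one hydrogen of its own. In the product `NC(=O)CO[C-:5]=[NH2+:1]` the hydrogen H5 has moved next door. C5-H5 breaks and N1-H5 forms. The drawing then puts a negative formal charge on C5 and a positive one on N1, which now bears two hydrogens. The oxygen, the methylene group and the amide are drawn the same on both sides. The three atoms C5, N1 and H5 make up the ring of the transition state, a ring of three.

What would one expect from these drawings alone? The forecaster reasoned that the product is a costly isomer of the starting imidate, so the transition state should come late. It reasoned that H5 has to leave carbon before nitrogen can bind it, so C5-H5 should change before N1-H5. The forecaster pictured one continuous motion with H5 bridging the two atoms, and it expected no resting place on the way. It thought that the cost of the product and the tight bridged arrangement would set the height of the barrier, and that such a shift should be among the dearest of unimolecular steps.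

Now along the path itself. Two conventions come before the numbers: energies are given in electronic energy at B3LYP-D3(BJ)/def2-SVP in the gas phase, unless something else is named, and a barrier is counted from the minimum at the reactant end of the path; and bond orders are Wiberg bond orders in the IAO basis.

The place to look is the top of the climb, where H5 stands between its two partners. The calculation gives this situation: 44% into the stretch of the path in which the bonds change, the electronic energy at B3LYP-D3(BJ)/def2-SVP in the gas phase stands at 84.3 kcal/mol above the minimum at the reactant end of the path; N1-H5 is 1.29 Å long (bond order 0.41), C5-H5 is 1.29 Å long (0.50). This point is the saddle point, for the transition state comes at 44% of the stretch of the path in which the bonds change. On its position: the blind forecast that the transition state would be late does not hold: judged by how far the bond changes have come, the transition state is central.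

How high is the climb? The calculation gives a barrier of 84.3 kcal/mol in electronic energy above the minimum at the reactant end of the path at B3LYP-D3(BJ)/def2-SVP in the gas phase. A single-point energy on the same geometry gives a barrier of 82.1 kcal/mol in electronic energy above the minimum at the reactant end of the path at ωB97M-V/def2-TZVP//B3LYP-D3(BJ)/def2-SVP in the gas phase. On the height: the blind forecast of 72.0 kcal/mol for the barrier in electronic energy above the minimum at the reactant end of the path at B3LYP-D3(BJ)/def2-SVP in the gas phase came out 12.3 kcal/mol too low.

Which of the two bonds to H5 moves when? For the bond to carbon the calculation finds that C5-H5 is half changed at 45% of the stretch of the path in which the bonds change. For the bond to nitrogen, N1-H5 is half changed at 48% of that stretch. On the sequence: the blind forecast that C5-H5 would change before N1-H5 along the path stays open: the calculation does not settle it.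

What remains is the product end of the stretch, where the thing to check is where H5 has settled and what the energy is there. According to the calculation, 97% into the stretch of the path in which the bonds change, the electronic energy at B3LYP-D3(BJ)/def2-SVP in the gas phase stands at 66.0 kcal/mol above the minimum at the reactant end of the path; N1-H5 is 1.06 Å long (bond order 0.81), C5-H5 is 1.65 Å long (0.09). On the shape of the path as a whole: the blind forecast that the path would run in one stage holds: the path has a single stage.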